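How far can one hydroxy group move the barrier of a shift across a ring of four atoms, when the atom that carries it neither makes nor breaks a bond?

Start with the hydrogen member, and read the reaction with me: `[H]/N=[CH:4]/[O:6]/[CH:2]=[CH:9]\C>>[H]/N=[CH:4]/[CH:9](C)[CH:2]=[O:6]`. You see C4 bonded to O6, O6 bonded to C2, and C2 joined to C9 by a double bond. In the step, C4 moves from oxygen to carbon: C4-C9 forms and C4-O6 breaks, while C2-O6 rises to a double bond and C2-C9 drops to a single bond. The atoms C4, O6, C2 and C9 make up the ring of four at the transition state.

Now the hydroxy member: `[H]/N=[CH:4]/[O:6]/[C:2](O)=[CH:9]\C>>[H]/N=[CH:4]/[CH:9](C)[C:2](O)=[O:6]`. One thing has changed: the hydrogen on C2 is now a hydroxy group. Where does that put it? C2 keeps both its neighbours in the ring. The group stands on an atom whose two ring neighbours, O6 and C9, are where a bond is lost and a bond is made.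

Three questions are open for you. What happens to the barrier? How do the two bonds at C4 stand in each member? What charge sits on the reacting atoms?

Take the barrier first. Throughout, barriers are counted from the minimum at the reactant end of the path; unless something else is named they are given in electronic energy, in the gas phase, at ωB97M-V/def2-TZVP//B3LYP-D3(BJ)/def2-SVP. From the hydrogen member to the hydroxy member the barrier in electronic energy above the minimum at the reactant end of the path at ωB97M-V/def2-TZVP//B3LYP-D3(BJ)/def2-SVP in the gas phase goes down by 14.7 kcal/mol, from 72.0 kcal/mol to 57.3 kcal/mol.

Now go to the two transition states and look at each in turn. For what comes next, bond orders are Wiberg bond orders in the IAO basis and charges are IAO charges, at B3LYP-D3(BJ)/def2-SVP. Both neighbours of C2 deal with C4 in this step. Which has come further at C4, the bond being lost or the bond being made? At the transition state of the hydrogen member, C4-O6 is further along than C4-C9, and C4-O6 is further along than C9-C4 at the transition state of the hydroxy member.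

How evenly do those bonds change? The synchronicity at the transition state of the hydroxy member, 0.59, is larger than that at the transition state of the hydrogen member, 0.40. Where on the path do you find the saddle point? The transition state is central in both members. What about those two bonds as a pair, and the atoms C4 and O6? The two members are about the same in the mean share of their change in bond order that the two forming and breaking bonds have made, the charge on C4 and the charge on O6, all at the transition state.

And where does each step end? The reaction energy in electronic energy between the minima at the two ends of the path at ωB97M-V/def2-TZVP//B3LYP-D3(BJ)/def2-SVP in the gas phase for the hydrogen member, -5.4 kcal/mol, is higher than that for the hydroxy member, -23.6 kcal/mol.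

What charge sits on C9, the atom that receives C4? The charge on C9 at the transition state of the hydroxy member, -0.25 e, is more negative than that at the transition state of the hydrogen member, -0.14 e.

Does the charge on C9 go along with the barrier in this pair?

In this pair the lower barrier in electronic energy above the minimum at the reactant end of the path at ωB97M-V/def2-TZVP//B3LYP-D3(BJ)/def2-SVP in the gas phase goes with the more negative charge on C9 at the transition state.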